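In `C/[CH:1]=[CH:3]\N[O:7][CH:8]=O>>C[C@H:1]([CH:8]=O)[C@H:3]1N[O:7]1`, a methyl group sits on C1 and a nitrogen carrying one hydrogen sits on C3; C1 and C3 are the two ends of a double bond, drawn with the methyl group and the nitrogen cis to each other. That nitrogen is joined to O7, and O7 carries a formyl group whose carbon is C8, which gives the starting molecule a formate ester on an oxygen bound to nitrogen. C8 bears one hydrogen and its carbonyl oxygen. The bonds that change in this step: a carbon-carbon bond forms, a carbon-oxygen bond forms, a carbon-oxygen bond breaks and a carbon-carbon double bond becomes a single bond; the members of its class, steps that start from one molecule, drawn from a public data set and recomputed here, share this pattern. The sorting looks at the changing bonds and at which of them share an atom, at nothing beyond in the molecule; the members hold up to 10 non-hydrogen atoms. Four bonds are involved at the labelled atoms: C8-O7 breaks, C8-C1 forms, C3-O7 forms, and C3-C1 drops to a single bond. At the saddle point the reacting atoms C1, C3, O7 and C8 form a ring of four atoms. New in the product is a three-membered ring made of C3, the nitrogen and O7, an oxaziridine. C1 now bears the formyl group beside its methyl group, its hydrogen and the ring carbon C3, and both C1 and C3 are drawn as stereocentres. Barriers from the minimum at the reactant end of the path, in electronic energy, in the gas phase, on geometries optimised at B3LYP-D3(BJ)/def2-SVP. The barrier of this step: 69.7 kcal/mol at B3LYP-D3(BJ)/def2-SVP; 68.7 kcal/mol at ωB97M-V/def2-TZVP; the move, -1.0 kcal/mol. For that change the class's median is +0.1 kcal/mol over 125 steps computed alike; eight of ten lie between -1.9 kcal/mol and +3.1 kcal/mol; this step lies inside that span. The class's median move is small, +0.1 kcal/mol, so it is the allowance that counts; for a next step computed alike expect the barrier at ωB97M-V/def2-TZVP within 3.0 kcal/mol of its barrier at B3LYP-D3(BJ)/def2-SVP plus the class's median: the sum lay that near in eight of ten or more of the steps counted. With nothing added this step's barrier at B3LYP-D3(BJ)/def2-SVP lies 1.0 kcal/mol from the one at ωB97M-V/def2-TZVP; the class's median brings it to 69.8 kcal/mol, which is 1.1 kcal/mol off: within the allowance; for this one step adding the median widens the miss. This step is one of the 125 steps counted.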